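Take the step as drawn: `CC(C)(C)[C:9]#[N+:2][N-:7]/[C:6](C)=[N:1]/C1CC1>>CC(C)(C)[c:9]1[n:1](C2CC2)[c:6](C)[n:7][n:2]1`. C9 carries the tert-butyl group and is triple-bonded to N2, which bears the formal positive charge. N7 bears the formal negative charge and links N2 to C6. C6 carries a methyl group and is double-bonded to N1, and N1 carries the cyclopropyl group. The step drawn here, read from left to right, is a ring closure of an N-imidoyl nitrile imine to a 4H-1,2,4-triazole. The new bond is C9-N1. The ring in the product has five atoms.

What has to be known before anyone quotes a barrier for this closure? How high does the path climb, in which kind of energy, and counted from what? Does one number answer that, or do several? The terms have to be fixed first. The setting, unless another is named: electronic energy, ωB97M-V/def2-TZVP//B3LYP-D3(BJ)/def2-SVP, the gas phase, with a barrier measured from the reactant at its lowest located minimum.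

On that footing, the calculation finds a 2.8 kcal/mol barrier at ωB97M-V/def2-TZVP//B3LYP-D3(BJ)/def2-SVP in the gas phase, in electronic energy, above the reactant at its lowest located minimum. A sceptic asks next what the vibrations contribute. The zero-point correction gives a 2.5 kcal/mol barrier at ωB97M-V/def2-TZVP//B3LYP-D3(BJ)/def2-SVP in the gas phase, in electronic energy with zero-point energy, above the reactant at its lowest located minimum. Going from electronic energy to electronic energy with zero-point energy at B3LYP-D3(BJ)/def2-SVP in the gas phase moves the barrier, counted from the reactant at its lowest located minimum, by 0.3 kcal/mol: the two values count as about the same.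

Then comes enthalpy. The enthalpy of activation is the heat taken up at constant pressure in going from the reactant to the saddle point. Here the climb comes to a 2.0 kcal/mol barrier at ωB97M-V/def2-TZVP//B3LYP-D3(BJ)/def2-SVP in the gas phase, in enthalpy, above the reactant at its lowest located minimum. Going from electronic energy to enthalpy at B3LYP-D3(BJ)/def2-SVP in the gas phase moves the barrier, counted from the reactant at its lowest located minimum, by 0.8 kcal/mol: the two values count as about the same.

What of free energy? The harmonic treatment gives a 4.4 kcal/mol barrier at ωB97M-V/def2-TZVP//B3LYP-D3(BJ)/def2-SVP in the gas phase, in free energy (harmonic, 1 atm), above the reactant at its lowest located minimum. Going from electronic energy to free energy (harmonic, 1 atm) at B3LYP-D3(BJ)/def2-SVP in the gas phase raises the barrier, counted from the reactant at its lowest located minimum, by 1.6 kcal/mol.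

A sceptic asks whether one treatment is enough. Treating the low modes after Grimme yields a 3.5 kcal/mol barrier at ωB97M-V/def2-TZVP//B3LYP-D3(BJ)/def2-SVP in the gas phase, in free energy (low modes after Grimme, 1 atm), above the reactant at its lowest located minimum. Going from electronic energy to free energy (low modes after Grimme, 1 atm) at B3LYP-D3(BJ)/def2-SVP in the gas phase moves the barrier, counted from the reactant at its lowest located minimum, by 0.7 kcal/mol: the two values count as about the same.

One choice remains among the kinds of energy: the standard state. With the harmonic modes, the calculation has a 4.4 kcal/mol barrier at ωB97M-V/def2-TZVP//B3LYP-D3(BJ)/def2-SVP in the gas phase, in free energy (harmonic, 1 M), above the reactant at its lowest located minimum. With the Grimme treatment, the value is a 3.5 kcal/mol barrier at ωB97M-V/def2-TZVP//B3LYP-D3(BJ)/def2-SVP in the gas phase, in free energy (low modes after Grimme, 1 M), above the reactant at its lowest located minimum.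

From where is all of this counted? This step has one reacting molecule, so there are no separated partners and no complex to choose between. The minimum at the reactant end of the path is a starting point of its own, and from there the calculation reports a 2.8 kcal/mol barrier at ωB97M-V/def2-TZVP//B3LYP-D3(BJ)/def2-SVP in the gas phase, in electronic energy, above the minimum at the reactant end of the path.

Where does the step lead? The closure has a -50.8 kcal/mol reaction energy at B3LYP-D3(BJ)/def2-SVP in the gas phase, in electronic energy, between the minima at the two ends of the path. The step shows a -58.7 kcal/mol reaction energy at ωB97M-V/def2-TZVP//B3LYP-D3(BJ)/def2-SVP in the gas phase, in electronic energy, between the minima at the two ends of the path.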